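`COC(=O)[C:5]#[N+:9][S-:8].CCO[C:1]1=[CH:2]CCC1`

Two bonds have to be made in this step, C5-C1 and S8-C2, as the labelled reaction shows: `COC(=O)[C:5]#[N+:9][S-:8].CCO[C:1]1=[CH:2]CCC1>>CCO[C@@:1]12CCC[C@@H:2]1[S:8][N:9]=[C:5]2C(=O)OC`. No pair of atoms bonded on the left comes apart on the right. C1-C2 drops to a single bond, and C5-N9 is drawn triple on the left and double on the right. As drawn, from left to right, this step is a 1,3-dipolar cycloaddition of a nitrile sulfide to an alkene.

The structures show where the new bonds go. In the nitrile sulfide `COC(=O)[C:5]#[N+:9][S-:8]`, C5 carries the ester group and is bonded to N9, which is drawn with a positive formal charge, while S8 stands at the end of the chain with a negative one. In the partner `CCO[C:1]1=[CH:2]CCC1`, a cyclopentene, C1 carries the ethoxy group and C2 carries a hydrogen. C5 therefore joins the ethoxy-bearing carbon, and S8 joins its neighbour. The product `CCO[C@@]12CCC[C@@H]1SN=C2C(=O)OC` has a new five-membered ring of two carbons from the alkene, then sulfur, nitrogen and the carbon bearing the ester group. This ring is fused to the original carbocycle, and the drawing shows no formal charge on it.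

Two questions are open for this one saddle point. How high is it above the separated molecules, and by how much does that number differ from one level to another? The saddle point and the minima on both sides were optimised at B3LYP-D3(BJ)/def2-SVP, and every other level here is a single point on those geometries. The level is B3LYP-D3(BJ)/def2-SVP in the gas phase and the energies are given in electronic energy, unless something else is named; a barrier is counted from the separated molecules.

The shifts come before the barriers. Exchanging the basis set alone comes first: set against B3LYP-D3(BJ)/def2-SVP, B3LYP-D3(BJ)/6-31G(d)//B3LYP-D3(BJ)/def2-SVP moves the barrier, counted from the separated molecules, by 0.2 kcal/mol, which counts as about the same, both in electronic energy in the gas phase. The next single point replaces both parts of the level's name: set against B3LYP-D3(BJ)/def2-SVP, ωB97X-D/6-311+G(d,p)//B3LYP-D3(BJ)/def2-SVP raises the barrier, counted from the separated molecules, by 6.2 kcal/mol, both in electronic energy in the gas phase. The last keeps that method and takes another basis set: set against B3LYP-D3(BJ)/def2-SVP, ωB97X-D/def2-TZVP//B3LYP-D3(BJ)/def2-SVP raises the barrier, counted from the separated molecules, by 8.6 kcal/mol, both in electronic energy in the gas phase.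

The barriers themselves now stand in the same order of levels, headed by the geometry's own: on the geometries optimised at B3LYP-D3(BJ)/def2-SVP, the saddle point's and those of the minima on both sides, the barrier in electronic energy above the separated molecules in the gas phase comes to 5.2 kcal/mol at B3LYP-D3(BJ)/def2-SVP, 5.4 kcal/mol at B3LYP-D3(BJ)/6-31G(d), 11.5 kcal/mol at ωB97X-D/6-311+G(d,p) and 13.9 kcal/mol at ωB97X-D/def2-TZVP.

What does each level give for the energy between the two sides of the step? The geometry's own level yields a reaction energy of -46.1 kcal/mol in electronic energy between the separate, relaxed molecules of the two sides at B3LYP-D3(BJ)/def2-SVP in the gas phase. Exchanging the basis set, the calculation arrives at a reaction energy of -47.5 kcal/mol in electronic energy between the separate, relaxed molecules of the two sides at B3LYP-D3(BJ)/6-31G(d)//B3LYP-D3(BJ)/def2-SVP in the gas phase. The next single point brings a reaction energy of -51.2 kcal/mol in electronic energy between the separate, relaxed molecules of the two sides at ωB97X-D/6-311+G(d,p)//B3LYP-D3(BJ)/def2-SVP in the gas phase. The series closes with a reaction energy of -49.6 kcal/mol in electronic energy between the separate, relaxed molecules of the two sides at ωB97X-D/def2-TZVP//B3LYP-D3(BJ)/def2-SVP in the gas phase.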